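Notes to self on `c1ccc(C/[CH:1]=[CH:4]/[CH2:3][O:6][CH:7]=[CH2:9])cc1>>c1ccc(C[C@H:1]([CH2:9][CH:7]=[O:6])[CH:4]=[CH2:3])cc1`. Reading the reactant `[CH2:9]=[CH:7][O:6][CH2:3]/[CH:4]=[CH:1]/Cc1ccccc1` as drawn: C1 carries a benzyl group and is double-bonded to C4. C4 is joined to the methylene C3, and C3 hangs on the ether oxygen O6. O6 sits on the vinyl unit made of C7 and the terminal methylene C9. To reach the aldehyde `[CH2:3]=[CH:4][C@@H:1]([CH2:9][CH:7]=[O:6])Cc1ccccc1`, C9-C1 forms and O6-C3 breaks. C7-O6 rises to a double bond and C3-C4 rises to a double bond. C9-C7 drops to a single bond and C4-C1 drops to a single bond. The reacting atoms form a ring of six atoms at the saddle point, chair in shape.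

The forecaster reasoned that swapping the enol-ether pi bond for an aldehyde pi bond should release energy. It thought that going from the disubstituted alkene to a terminal one would take some of that back. For the barrier, the forecaster assumed that the benzyl group would stabilise the allylic fragment, and it expected folding the extended reactant into the chair to add a cost.

Convention before any number: unless something else is named, an energy here is an electronic energy at ωB97M-V/def2-TZVP on geometries from B3LYP-D3(BJ)/def2-SVP in the gas phase, and a barrier is counted from the reactant at its lowest located minimum. On the reaction energy, the blind forecast of -18.0 kcal/mol for the reaction energy in electronic energy between the separate, relaxed molecules of the two sides at ωB97M-V/def2-TZVP//B3LYP-D3(BJ)/def2-SVP in the gas phase came out 2.0 kcal/mol too low, which counts as a hit. The blind forecast of 30.0 kcal/mol for the barrier in electronic energy above the reactant at its lowest located minimum at ωB97M-V/def2-TZVP//B3LYP-D3(BJ)/def2-SVP in the gas phase came out 3.1 kcal/mol too low.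

Now the kinds of energy. With vibrations counted in, going from electronic energy to electronic energy with zero-point energy at B3LYP-D3(BJ)/def2-SVP in the gas phase lowers the barrier, counted from the reactant at its lowest located minimum, by 1.4 kcal/mol. Next, going from electronic energy to enthalpy at B3LYP-D3(BJ)/def2-SVP in the gas phase lowers the barrier, counted from the reactant at its lowest located minimum, by 1.9 kcal/mol. The free-energy version of the same saddle point is a barrier in free energy (harmonic, 1 atm) above the reactant at its lowest located minimum at ωB97M-V/def2-TZVP//B3LYP-D3(BJ)/def2-SVP in the gas phase that comes to 33.2 kcal/mol. Reminder on the Grimme treatment: each vibration's entropy is placed between that of a harmonic oscillator and that of a free rotor, closer to the rotor the softer the vibration, while zero-point energy and enthalpy stay harmonic. Handled that way, I get a barrier in free energy (low modes after Grimme, 1 atm) above the reactant at its lowest located minimum at ωB97M-V/def2-TZVP//B3LYP-D3(BJ)/def2-SVP in the gas phase that comes to 32.7 kcal/mol. With the other standard state there is a barrier in free energy (low modes after Grimme, 1 M) above the reactant at its lowest located minimum at ωB97M-V/def2-TZVP//B3LYP-D3(BJ)/def2-SVP in the gas phase that comes to 32.7 kcal/mol.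

Last, the levels of theory: keeping the structures of the saddle point and of the minima on both sides as B3LYP-D3(BJ)/def2-SVP gave them, the barrier in electronic energy above the reactant at its lowest located minimum in the gas phase is 27.8 kcal/mol at B3LYP-D3(BJ)/def2-SVP, 33.7 kcal/mol at M06-2X/6-31G(d), 32.4 kcal/mol at ωB97X-D/6-311+G(d,p), 34.6 kcal/mol at ωB97X-D/def2-SVP and 33.1 kcal/mol at ωB97M-V/def2-TZVP.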